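You have two bonds to deal with in `CC(C)(C)[C:8]([O:6][CH2:7][CH:1]=[CH2:9])=[S:4]>>CC(C)(C)[C:8](=[O:6])[S:4][CH2:9][CH:1]=[CH2:7]`: S4-C9 has to form and O6-C7 has to break. As drawn, from left to right, this step is a concerted [3,3] rearrangement of an O-allylic thiono compound to the S-allylic thiolo compound. What are you looking at in the reactant? Start at C8, which carries a tert-butyl group, a double bond to S4 and a single bond to O6. From O6 you go along a three-carbon chain: C7 is a methylene carbon bonded to O6, C1 bears one hydrogen, and C9 is the methylene end, joined to C1 by a double bond. Count S4, C8, O6, C7, C1 and C9 and you have six atoms in an open chain, with S4 and C9 at its ends. What is new in the product? C8-O6 rises to a double bond and S4-C8 drops to a single bond, and S4 now bears C8 and C9. C7-C1 rises to a double bond, C1-C9 drops to a single bond, and C7 is now the methylene end. And the transition state? At the saddle point the reacting atoms form a ring of six atoms, a boat. Both barriers are electronic energies in the gas phase, counted from the reactant at its lowest located minimum, on geometries from B3LYP-D3(BJ)/def2-SVP. -1.1 kcal/mol: by so much this step's barrier moves from M06-2X/def2-TZVP, 34.1 kcal/mol, to ωB97M-V/def2-TZVP, 33.0 kcal/mol. Eight of ten of the 201 steps of its class computed alike show a move between -1.5 kcal/mol and -0.6 kcal/mol, with a median of -1.1 kcal/mol: this step lies inside that span. For a next step of this class computed alike, add the class's median to its barrier at M06-2X/def2-TZVP and allow 0.5 kcal/mol either way for the barrier at ωB97M-V/def2-TZVP: of the steps counted, eight of ten or more bear that out. This step's own barriers, 34.1 kcal/mol at M06-2X/def2-TZVP and 33.0 kcal/mol at ωB97M-V/def2-TZVP, differ by 1.1 kcal/mol; once the median is added the distance is 0.0 kcal/mol (the sum: 33.0 kcal/mol): within the allowance. This step belongs to the 201 steps counted.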